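`C/C(Br)=[C:7]1/[CH2:5][C:3](=O)[O:8]1`

The ring carbon C7 carries an exocyclic double bond to a carbon that holds a bromine atom and a methyl group; its neighbour C5 is a methylene carbon with two hydrogens; C3 is a carbonyl carbon with its own exocyclic oxygen; and O8 is the ring oxygen. The reaction as drawn is `C/C(Br)=[C:7]1/[CH2:5][C:3](=O)[O:8]1>>CC(Br)=[C:7]=[O:8].O=[C:3]=[CH2:5]`. The step drawn here, read from left to right, is a [2+2] cycloreversion of a 4-alkylidene beta-lactone to two ketenes. The ring of the reactant has four members, three carbons and one oxygen, running C7, C5, C3, O8 and back to C7, and all four ring bonds are drawn single. O8 is the ester oxygen of the lactone, bonded to the carbonyl carbon C3 and to the alkylidene carbon C7. Two ring bonds break, C5-C7 and C3-O8, and these two share no atom. The remaining two ring bonds stay in place: C5-C3 rises to a double bond, and O8-C7 rises to a double bond. The exocyclic double bonds at C7 and C3 are drawn on both sides of the arrow, and the bromine atom, the methyl group and the two hydrogens of C5 keep their carbons. One product, `CC(Br)=[C:7]=[O:8]`, now has C7 doubly bonded to O8 and to the carbon with bromine and methyl. The other, `[CH2:5]=[C:3]=O`, has C3 doubly bonded to C5 and to its carbonyl oxygen, and C5 is its methylene end. Gas phase, electronic energies, barriers from the reactant at its lowest located minimum; the geometries come from B3LYP-D3(BJ)/def2-SVP. At B3LYP-D3(BJ)/def2-SVP this step's barrier is 47.2 kcal/mol, at B3LYP-D3(BJ)/def2-TZVP 43.1 kcal/mol: a move by -4.1 kcal/mol. The 55 steps of its class computed alike show -4.1 kcal/mol in the median for that change, eight of ten between -4.4 kcal/mol and -3.4 kcal/mol: this step lies inside that span. For a next step of this class computed alike: add the class's median to the barrier at B3LYP-D3(BJ)/def2-SVP and allow for 0.7 kcal/mol: in eight of ten or more of these steps the sum lay that near the barrier at B3LYP-D3(BJ)/def2-TZVP. For this step the sum is 43.1 kcal/mol and the barrier at B3LYP-D3(BJ)/def2-TZVP 43.1 kcal/mol: 0.0 kcal/mol apart, within the allowance; taken as it is, the barrier at B3LYP-D3(BJ)/def2-SVP misses that at B3LYP-D3(BJ)/def2-TZVP by 4.1 kcal/mol; this step is itself among the 55 steps counted.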